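The ring of atoms in which the bonds change can be traced on the reaction as drawn, `CC(C)(C)[C@@H:9]([CH:2]=[CH2:5])[O:1][C:8](C(Cl)(Cl)Cl)=[NH:3]>>CC(C)(C)/[CH:9]=[CH:2]/[CH2:5][NH:3][C:8](C(Cl)(Cl)Cl)=[O:1]`: at the saddle point it runs from O1 through C8, N3, C5, C2 and C9 back to O1, six atoms in a chair. The step drawn here, read from left to right, is a [3,3]-sigmatropic rearrangement of an allylic imidate to an amide (the Overman type).

The reactant `[CH2:5]=[CH:2][C@@H:9]([O:1][C:8](=[NH:3])C(Cl)(Cl)Cl)C(C)(C)C` is an imidate in which O1 bridges C8 and C9. C8 carries O1, a double bond to N3 and a trichloromethyl group. N3 bears one hydrogen and has C8 as its only other neighbour. C9 is the stereocentre of the molecule: it holds O1, one hydrogen, a tert-butyl group and the vinyl unit made of C2 and C5. C2 bears one hydrogen. C5 is a terminal methylene end with two hydrogens and carries no substituent.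

The product `CC(C)(C)/[CH:9]=[CH:2]/[CH2:5][NH:3][C:8](=[O:1])C(Cl)(Cl)Cl` is an amide. N3 is now bonded to C8, to C5 and to its one hydrogen, and C8 is a carbonyl carbon that carries O1, N3 and the trichloromethyl group. C9 and C2 are the two carbons of an alkene drawn trans, with the tert-butyl group on C9 and the methylene C5 on C2. Each of these two alkene carbons bears one hydrogen, and the stereocentre at C9 exists in the reactant alone.

Reading from left to right, one bond forms and one breaks: N3-C5 forms and O1-C9 breaks. Four other bonds change their order in the same step: C8-O1 rises to a double bond, C9-C2 rises to a double bond, N3-C8 drops to a single bond and C2-C5 drops to a single bond. The three-carbon chain C9, C2, C5 is thus attached through C9 to oxygen in the reactant and through C5 to nitrogen in the product. O1 and N3 stay bonded to C8 throughout, with the double bond from C8 passing from nitrogen to oxygen. Of the groups next to the reacting atoms, the trichloromethyl group stays on C8 and the tert-butyl group stays on C9 from one end of the reaction to the other.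

Counted from the minimum at the reactant end of the path, the energies are electronic, at B3LYP-D3(BJ)/def2-SVP in the gas phase; how far a bond has come is measured by the share made of its change in Wiberg bond order from end to end of the path. The barrier comes to 27.7 kcal/mol, the reaction energy to -18.7 kcal/mol. At the saddle point N3-C5 measures 2.27 Å (bond order 0.26) and O1-C9 measures 2.01 Å (bond order 0.34). The 90 steps of its class, computed alike, have a median of 45% for how far the two forming and breaking bonds have come at the saddle point, and eight of ten lie between 43% and 48%; here it is 43% on the mean: this step lies at the lower edge of that span, within a point of its end. Up to a reaction energy of -19.1 kcal/mol, their median, these steps make up the more downhill half, with saddle points at a median of 45%; the other half at 46%: within a point of each other: in this class the two halves do not part; this step is of the less downhill half. Three classes computed alike, in the order of their median reaction energies, each with that median and with the median of how far the bonds have come at its saddle points: 410 steps of the kind a 1,3-dipolar cycloaddition of a nitrile sulfide to an alkene: -33.6 kcal/mol, 27%; this step's own class, 90 steps: -19.1 kcal/mol, 45%; 210 steps of the kind a Diels-Alder reaction of an azine with an alkene: -7.0 kcal/mol, 42%. In 0 of every 100 steps of this step's class the bond that stands in N3-C5's place is further along at the saddle point than the one in O1-C9's, in 92 the other way round; in 8 the two are level or no call can be made; in this step O1-C9 is the further along. Eight of ten or more of the steps of this step's class keep within 3 points of its median; allow for as much on a next step of the class. At the more reliable ωB97M-V/def2-TZVP the median reaction energy for the 1,3-dipolar cycloaddition of a nitrile sulfide to an alkene would be about -44 kcal/mol in place of -33.6 kcal/mol. At ωB97M-V/def2-TZVP the median reaction energy for the Diels-Alder reaction of an azine with an alkene would be about -13 kcal/mol in place of -7.0 kcal/mol.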